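`C[Si](C)(C)[C:7](=[CH2:4])/[CH:11]=[CH:2]\[CH:10]=[CH:8]/[CH3:6]>>C[Si](C)(C)/[C:7]([CH3:4])=[CH:11]/[CH:2]=[CH:10]\[CH:8]=[CH2:6]`

`FC(F)(F)[C:7](=[CH2:4])/[CH:11]=[CH:2]\[CH:10]=[CH:8]/[CH3:6]>>FC(F)(F)/[C:7]([CH3:4])=[CH:11]/[CH:2]=[CH:10]\[CH:8]=[CH2:6]`

The pair shown is made of two reactions of a single class: from left to right as drawn, a [1,7]-sigmatropic hydrogen shift each time.

The single change between the two reactions is the group on C7: a trimethylsilyl group in the trimethylsilyl member, a trifluoromethyl group in the trifluoromethyl member. On the left-hand side of each reaction stands an open chain of seven carbon atoms, running C4, C7, C11, C2, C10, C8, C6, with a methylene end at C4 and a methyl end at C6 that carries H6. On the right-hand side stands the same chain with the ends exchanged: C4 is now the methyl end and carries the former H6, and C6 is the methylene end. The right-hand side has the H6-C4 bond, which is absent on the left-hand side, and the H6-C6 bond is gone. C6-C8, C10-C2 and C11-C7 are drawn double on the right-hand side and single on the left-hand side; C8-C10, C2-C11 and C7-C4 are drawn double on the left-hand side and single on the right-hand side. On both sides the changed group sits on C7, itself an atom of C7-C4 and C11-C7. C7 stands next to C4, the carbon of the new bond to H6, and C6 lies at the other end of the chain.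

Lower means more negative or less positive, and a lower member is named only where the two differ by more than 1.0 kcal/mol; the four reaction energies are electronic energies, computed for the gas phase; both reaction energies are defined alike: the difference between the reactant and the product, each at its lowest located minimum, with the left-hand side subtracted; the structures of reactants and products were optimised once, at B3LYP-D3(BJ)/def2-SVP, and both levels use them.

At B3LYP-D3(BJ)/def2-SVP the trimethylsilyl member shows a reaction energy of -3.1 kcal/mol, the trifluoromethyl member one of -5.8 kcal/mol: a difference of 2.7 kcal/mol, and the trifluoromethyl member lies lower.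

The trimethylsilyl member has a reaction energy of -1.8 kcal/mol at ωB97M-V/def2-TZVP, the trifluoromethyl member one of -6.2 kcal/mol; the difference comes to 4.4 kcal/mol, and the lower value belongs to the trifluoromethyl member.

The difference, the trifluoromethyl member's reaction energy less the trimethylsilyl member's, is what a formal exchange would cost or give: the trifluoromethyl member's reaction forwards together with the trimethylsilyl member's backwards.

As the level changes, the trimethylsilyl member's reaction energy shifts by +1.3 kcal/mol, the trifluoromethyl member's by -0.4 kcal/mol; with its sign, the difference is -2.7 kcal/mol before and -4.4 kcal/mol after the change, 1.7 kcal/mol apart.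

From 66 reactions of this class 164 pairs were formed and counted: the median sizes are 0.7 kcal/mol for the shift of a reaction energy and 1.2 kcal/mol for the change of a difference; in eight pairs out of ten the change stays at 2.3 kcal/mol or less; a lower member can be named at B3LYP-D3(BJ)/def2-SVP in 96 pairs: at ωB97M-V/def2-TZVP the same member is lower in 80, the other in none, and the call is too close in 16; that count includes this pair.

In the case of one more pair from this class, estimate the difference at ωB97M-V/def2-TZVP by the one at B3LYP-D3(BJ)/def2-SVP; eight times out of ten the two lie within 2.3 kcal/mol; of the 96 ranked pairs the ranking survives in 80; here the difference is no steadier than a single reaction energy, whose median shift is 0.7 kcal/mol against 1.2 kcal/mol; what is measured is the change of level, not the error of either level.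

For this pair the rule is off by 1.7 kcal/mol, a miss within the 2.3 kcal/mol that covers eight pairs in ten; the trifluoromethyl member stays the lower member, at B3LYP-D3(BJ)/def2-SVP and at ωB97M-V/def2-TZVP.

How often such an estimate holds was counted on some computed cases of the class; for further cases it may hold less often.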